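`C=C/[CH:6]=[CH:7]\[CH:3]=[CH:9]/[CH2:5]c1ccc([N+](=O)[O-])cc1>>C=C[CH2:6]/[CH:7]=[CH:3]\[CH:9]=[CH:5]\c1ccc([N+](=O)[O-])cc1`

`C=C/[CH:6]=[CH:7]\[CH:3]=[CH:9]/[CH2:5]C1CCC1>>C=C[CH2:6]/[CH:7]=[CH:3]\[CH:9]=[CH:5]\C1CCC1`

Read from left to right, both reactions drawn here are of one class: each is a [1,5]-sigmatropic hydrogen shift.

Same in both, the 4-nitrophenyl member and the cyclobutyl member alike: an open chain of seven carbons with three double bonds, alternating with single bonds. Walk along it from the unsaturated end: a vinyl group sits on C6, and the chain runs on through C7, C3 and C9 to C5, the saturated carbon at the other end. As drawn, the two inner double bonds join C6 to C7 and C3 to C9. C5 carries two hydrogens, one of them H5, plus the group.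

Bond changes, for both reactions: H5-C6 forms and H5-C5 breaks. Along the chain, C5-C9 rises to a double bond, C3-C7 rises to a double bond, C9-C3 drops to a single bond, and C7-C6 drops to a single bond.

The changed group is the one on C5, directly on a reacting atom. The 4-nitrophenyl member has a benzene ring there, with a nitro group on the ring carbon opposite the point of attachment. The cyclobutyl member has a saturated ring of four carbons, attached through one ring carbon. Neither ring has a bond that changes as drawn.

Products: still open chains with three double bonds. C6 is now saturated, holding the former H5, a second hydrogen and the vinyl group. C7 is double-bonded to C3, C9 to C5, and C5 keeps one hydrogen and the group.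

The barriers are given at B3LYP-D3(BJ)/def2-SVP, in the gas phase, all of them; both members' barriers are counted from the reactant at its lowest located minimum; each structure is optimised at B3LYP-D3(BJ)/def2-SVP, and the harmonic frequencies are computed on it at the same level; no lower barrier is named where the two lie within 1.0 kcal/mol; the zero-point-corrected energy is the electronic energy plus the zero-point energy of the harmonic vibrations.

The 4-nitrophenyl member's barrier stands at 35.7 kcal/mol and the cyclobutyl member's at 39.7 kcal/mol in electronic energy, a gap of 4.0 kcal/mol with the 4-nitrophenyl member as the lower.

The 4-nitrophenyl member comes to a barrier of 32.3 kcal/mol in the zero-point-corrected energy, the cyclobutyl member to one of 36.2 kcal/mol: the 4-nitrophenyl member has the lower barrier, by 3.9 kcal/mol.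

The change from electronic energy to the zero-point-corrected energy moves the 4-nitrophenyl member's barrier by -3.4 kcal/mol and the cyclobutyl member's by -3.5 kcal/mol; the gap between the two, counted as the cyclobutyl member's barrier less the 4-nitrophenyl member's, changes from +4.0 kcal/mol to +3.9 kcal/mol, by 0.1 kcal/mol.

Across 243 counted pairs of 139 reactions in this class, a barrier's move has a median size of 3.2 kcal/mol, a gap's move one of 0.1 kcal/mol, and eight of ten gaps move by no more than 0.2 kcal/mol; taken over the 113 pairs whose gap is called in electronic energy: the same order in the zero-point-corrected energy in 110, the other order in none, too close to call in 3; this pair is among those counted.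

For a further pair of this class, the estimate of the gap in the zero-point-corrected energy is the gap in electronic energy, to within 0.2 kcal/mol in eight cases of ten; against a gap's 0.1 kcal/mol, a barrier's own median move is 3.2 kcal/mol: twice as much or more; the 0.2 kcal/mol comes from the spread of the gaps' moves and says nothing of the error of the harmonic treatment.

With 0.1 kcal/mol, the move of this pair's gap lies within the allowance of 0.2 kcal/mol; and the order stands: the lower barrier is the 4-nitrophenyl member's in electronic energy and in the zero-point-corrected energy.

How often such an estimate holds was counted on some computed cases of the class; for further cases it may hold less often.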